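Take the reaction `CC(=O)C[C@:8]1([N:4](C)C)[N:5]=[N:7]1>>CC(=O)C[C:8][N:4](C)C.[N:5]#[N:7]` and look at what is drawn on and around C8. This carbon has four neighbours: N4, N5, N7 and a methylene carbon. The step drawn here, read from left to right, is a loss of dinitrogen from a diazirine to a carbene.

What sits on C8, then? On one side you have a dimethylamino group, attached through N4, and that nitrogen bears two methyl groups and no hydrogen. On another side you have the methylene carbon, which leads on to a ketone carbonyl, and the carbonyl carbon carries a methyl group. One methylene therefore stands between C8 and the carbonyl carbon.

And the other two neighbours? N5 and N7 close a ring of three atoms with C8, and a double bond joins N5 to N7. Neither ring nitrogen bears any further group or any hydrogen. Every atom of the reactant is drawn without a formal charge.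

Which bonds have to change? Read from left to right, the two ring bonds at C8 are the ones that break: C8-N5 breaks and C8-N7 breaks, in the same step. N5 and N7 leave as a free molecule of dinitrogen, and the bond between them, double in the ring, is a triple bond in that molecule.

What remains on the product side? An open chain, drawn without a formal charge, in which C8 bears two neighbours, N4 and the methylene carbon, and carries no hydrogen.

Electronic energies in the gas phase, barriers from the reactant at its lowest located minimum; both levels on geometries from B3LYP-D3(BJ)/def2-SVP. +2.9 kcal/mol: by so much this step's barrier moves from B3LYP-D3(BJ)/def2-SVP, 16.5 kcal/mol, to ωB97M-V/def2-TZVP, 19.4 kcal/mol. Of its class 53 steps are computed alike: for them that move has a median of +1.5 kcal/mol, and eight of ten lie between -0.2 kcal/mol and +2.6 kcal/mol: this step lies over the upper end of that span. In eight of ten or more of these steps the class's median, added to the barrier at B3LYP-D3(BJ)/def2-SVP, gave the barrier at ωB97M-V/def2-TZVP to within 1.7 kcal/mol: on a next step of the class computed alike allow for that much. On this step itself 16.5 kcal/mol with the median added gives 18.0 kcal/mol, 1.4 kcal/mol from the 19.4 kcal/mol at ωB97M-V/def2-TZVP: within that allowance; the allowance is the longer of the span's two sides, so a step beyond the span's nearer end can still lie within the allowance; with nothing added the two barriers lie 2.9 kcal/mol apart; this step is one of the 53 steps counted.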